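`[RhH2+:5]<-1<-2(<-[OH:8]C)(<-[CH2:1]=[CH:4]1C[C@]1(CO)O[C@H]([C@H](O)[C@@H]1[OH:3])n1c(=O)[nH]c(=O)cc1)<-[P:6](c1ccccc1)(CC[P:7]2(c1ccccc1)c1ccccc1)c1ccccc1`

The organic partner is a nucleoside: a sugar ring with uracil attached through a ring nitrogen, and, on the ring carbon beside the ring oxygen, a hydroxymethyl group and an allyl chain. The terminal alkene of that chain, C4-C1, sits side-on on Rh5. Here is the step: `[RhH2+:5]<-1<-2(<-[OH:8]C)(<-[CH2:1]=[CH:4]1C[C@]1(CO)O[C@H]([C@H](O)[C@@H]1[OH:3])n1c(=O)[nH]c(=O)cc1)<-[P:6](c1ccccc1)(CC[P:7]2(c1ccccc1)c1ccccc1)c1ccccc1>>[RhH+:5]<-1([C@H:4](C[C@]2(CO)O[C@@H](n3ccc([nH]c3=O)=O)[C@@H]([C@@H]2[OH:3])O)[CH3:1])(<-[P:6](CC[P:7]1(c1ccccc1)c1ccccc1)(c1ccccc1)c1ccccc1)<-[OH:8]C`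

The neural network potential OrbMol v2 gave both geometries and energies. Now a look around the metal. The ligands of Rh5 at the start include bis(diphenylphosphino)ethane and methanol. P6 and P7 each carry phenyl groups and share an ethane bridge, which closes a chelate ring through Rh5. The methanol sits on Rh5 through its oxygen, and H8 is its hydroxyl hydrogen. Rh5 also holds H5 and another hydride with no label, and that hydride stays in place through the step.

In kind, the step is an insertion of an alkene into one rhodium-hydrogen bond of a cationic dihydride. The whole bears one positive charge overall, and no counterion was included. In the final drawing, C4 alone is bonded to Rh5, and the chain ends in a methyl group at C1. C1-H5 forms, and Rh5-H5 and Rh5-C1 pass into an agostic contact. At the end H5 and C1 are held by Rh5 in an agostic contact, which the drawing does not show.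

The drawing leaves several things open. Is the alkene already in place for the hydrogen to move? How far is H5 from Rh5 at the saddle point? Does the hydroxyl group at O3, on the sugar carbon next to the one bearing the allyl chain, stay in contact with the methanol? How tall is the barrier?

At the start the alkene is already lined up with the bond from Rh5 to H5. At the saddle point Rh5-H5 comes to 1.63 Å; it is 1.58 Å at the start and 1.88 Å at the end. Rh5-C1 goes from 2.26 Å through 2.23 Å at the saddle to 2.34 Å. C4-C1 stands at 1.43 Å at the transition state, against 1.37 Å at the start and 1.50 Å at the end. The angle C4-Rh5-H5 is about 105° at the start, about 80° at the saddle and 69° at the end. At the transition state Rh5-C4 is 2.14 Å, at the end 2.06 Å. C1-H5 is 1.18 Å at the end. The saddle-point length of C1-H5 is left out, as the method fixes it less well.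

On the phosphorus side, the chelate adjusts as well. At the start Rh5-P6 is 2.27 Å, at the saddle point 2.33 Å, at the end 2.38 Å. Rh5-P7 comes to 2.32 Å in the transition structure, against 2.37 Å at the start and 2.23 Å at the end. Away from the metal, the sugar and the methanol keep their link. The distance H8···O3 keeps the value 1.8 Å from start to end.

Now for the energies. OrbMol v2 approximates ωB97M-V/def2-TZVPD; a small network trained at that level on similar steps corrected the electronic energies. Zero-point energy is not part of the electronic energies, while a hydrogen moves in this step. The scale is gas-phase electronic energy, from the starting minimum. The insertion has a barrier that comes to 6.1 kcal/mol. The barrier comes from a single starting conformer. One arrangement of the ligands was computed. Counted from the start, the final form is 1.3 kcal/mol higher. The final form faces 4.8 kcal/mol for the reverse step.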